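`O=[S@:9]1[CH2:5][CH:7]=[CH:4][C@H:1](c2ccccc2F)[O:6]1`

Let us look at the left side of the board first. C1 carries an ortho-fluorophenyl group and is bonded to the ring oxygen O6. O6 is bonded to the sulfinyl sulfur S9, which also bears its own oxygen, and S9 is bonded to the methylene carbon C5. C5 is joined to C7, C7 is double-bonded to C4, and C4 is joined to C1, so the ring has six atoms.

Here is the step as we draw it: `O=[S@:9]1[CH2:5][CH:7]=[CH:4][C@H:1](c2ccccc2F)[O:6]1>>O=[S:9]=[O:6].Fc1ccccc1/[CH:1]=[CH:4]\[CH:7]=[CH2:5]`.

As drawn, from left to right, this step is a retro-hetero-Diels-Alder loss of sulfur dioxide from a sultine to a diene.

As drawn, C5-S9 breaks and C1-O6 breaks. Reading across to the products, C5-C7 rises to a double bond, C4-C1 rises to a double bond, C7-C4 drops to a single bond and O6-S9 rises to a double bond. The reacting atoms form a ring of six atoms at the transition state, which is endo.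

What should this cost? The forecaster reasoned that breaking two single bonds to the sulfinyl fragment would be costly. It expected partial compensation from the conjugation developing across the forming diene. It also expected the aryl group at C1 to weaken the carbon-oxygen bond and bring the barrier down somewhat. The forecaster judged that the new sulfur-oxygen double bond and the diene conjugation would not fully repay the lost ring bonds and the cis geometry. It expected the products to end above the reactant in electronic energy.

Now we turn to the calculation. Unless something else is named, an energy here is an electronic energy at ωB97M-V/def2-TZVP on geometries from B3LYP-D3(BJ)/def2-SVP in the gas phase, and a barrier is counted from the reactant at its lowest located minimum. For the climb to the saddle point, the calculation gives a barrier of 27.7 kcal/mol in electronic energy above the reactant at its lowest located minimum at ωB97M-V/def2-TZVP//B3LYP-D3(BJ)/def2-SVP in the gas phase. On the height of that climb, the blind forecast of 32.0 kcal/mol for the barrier in electronic energy above the reactant at its lowest located minimum at ωB97M-V/def2-TZVP//B3LYP-D3(BJ)/def2-SVP in the gas phase lies 4.3 kcal/mol over the calculated value.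

We now walk through the kinds of energy on the board. With zero-point energy in the count, we reach a barrier of 26.0 kcal/mol in electronic energy with zero-point energy above the reactant at its lowest located minimum at ωB97M-V/def2-TZVP//B3LYP-D3(BJ)/def2-SVP in the gas phase. Next we write a barrier of 26.1 kcal/mol in enthalpy above the reactant at its lowest located minimum at ωB97M-V/def2-TZVP//B3LYP-D3(BJ)/def2-SVP in the gas phase.

The free energy of activation is the free-energy difference between the saddle point and the reactant, the quantity that governs the rate.

Our entry for it is a barrier of 26.2 kcal/mol in free energy (harmonic, 1 atm) above the reactant at its lowest located minimum at ωB97M-V/def2-TZVP//B3LYP-D3(BJ)/def2-SVP in the gas phase. A new treatment of the low modes brings a barrier of 26.0 kcal/mol in free energy (low modes after Grimme, 1 atm) above the reactant at its lowest located minimum at ωB97M-V/def2-TZVP//B3LYP-D3(BJ)/def2-SVP in the gas phase. A change of standard state brings a barrier of 26.2 kcal/mol in free energy (harmonic, 1 M) above the reactant at its lowest located minimum at ωB97M-V/def2-TZVP//B3LYP-D3(BJ)/def2-SVP in the gas phase and a barrier of 26.0 kcal/mol in free energy (low modes after Grimme, 1 M) above the reactant at its lowest located minimum at ωB97M-V/def2-TZVP//B3LYP-D3(BJ)/def2-SVP in the gas phase.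

Where does the count begin? So far it begins at the reactant's lowest minimum. The path has its own starting point, and there we write a barrier of 26.9 kcal/mol in electronic energy above the minimum at the reactant end of the path at ωB97M-V/def2-TZVP//B3LYP-D3(BJ)/def2-SVP in the gas phase.

Now we look at where the step leads. The path ends at a 6.4 kcal/mol reaction energy in electronic energy between the minima at the two ends of the path at ωB97M-V/def2-TZVP//B3LYP-D3(BJ)/def2-SVP in the gas phase. Our geometry method has an 8.0 kcal/mol reaction energy in electronic energy between the minima at the two ends of the path at B3LYP-D3(BJ)/def2-SVP in the gas phase. The separated products give an 8.3 kcal/mol reaction energy in electronic energy between the separate, relaxed molecules of the two sides at ωB97M-V/def2-TZVP//B3LYP-D3(BJ)/def2-SVP in the gas phase. The blind forecast of 6.0 kcal/mol for the reaction energy in electronic energy between the separate, relaxed molecules of the two sides at ωB97M-V/def2-TZVP//B3LYP-D3(BJ)/def2-SVP in the gas phase lies 2.3 kcal/mol under the calculated value.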